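What a forecaster could see here was the structures, the bonds that change, the level of theory and the medium; no number of the calculation was in view. The step as drawn is `COC(=O)[C@:3]12[C@@H](C)[C@H](C=O)[C@H:7]([CH:8]=[N:1]1)[N:9]=[N:6]2>>COC(=O)[C:3]1=[N:1][CH:8]=[CH:7][C@@H](C=O)[C@@H]1C.[N:9]#[N:6]`. As drawn, from left to right, this step is a retro-Diels-Alder loss of dinitrogen from the bicyclic adduct of an azine and an alkene.

The reactant is a bicycle with C3 and C7 as its bridgeheads. Three bridges of two atoms each join these carbons. One bridge is the imine unit, with N1 attached to C3 and C8 attached to C7. The second is the azo unit, with N6 attached to C3 and N9 attached to C7. The third is a pair of saturated carbons: the one attached to C3 bears a methyl group, and the one attached to C7 bears a formyl group. C3 also carries the methyl ester group, so it has no hydrogen, whereas C7 has one. Two bonds break, C3-N6 and N9-C7, and each bridgehead loses its nitrogen neighbour from the azo unit. The N6-N9 double bond of the reactant appears on the right of the arrow as the triple bond of dinitrogen. What remains is a six-membered ring made of C3, N1, C8, C7 and the two saturated carbons. In that ring C3-N1 rises to a double bond, C7-C8 rises to a double bond, and C8-N1 drops to a single bond. The methyl, formyl and ester groups stay attached to the same carbons on both sides of the arrow.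

From these structures the forecaster reasoned that the driving force would be very large. It argued that the leaving fragment would be dinitrogen and that the ring would gain a conjugated system running from N1 through C8 and C7. The new C3-N1 double bond was expected to add conjugation with the ester group. The forecaster concluded that the transition state should come early on the path. The forecaster argued that the formation of dinitrogen and the conjugation emerging in the ring should ease the barrier.

The two breaking bonds were expected to differ through their carbons. The forecaster pictured a tertiary radical-like centre at C3 next to the ester group. The forecaster pictured C7 as a secondary carbon with allylic stabilisation from the imine unit. The forecaster concluded that C3-N6 should be somewhat longer than N9-C7 at the transition state.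

The energies of the step come next. Unless the sentence names something else, read every energy as electronic energy at ωB97M-V/def2-TZVP on geometries from B3LYP-D3(BJ)/def2-SVP in the gas phase and every barrier as measured from the reactant at its lowest located minimum. The step as a whole carries a -36.2 kcal/mol reaction energy in electronic energy between the separate, relaxed molecules of the two sides at ωB97M-V/def2-TZVP//B3LYP-D3(BJ)/def2-SVP in the gas phase. For the climb to the saddle point, the calculation arrives at a barrier that comes to 11.1 kcal/mol in electronic energy above the reactant at its lowest located minimum at ωB97M-V/def2-TZVP//B3LYP-D3(BJ)/def2-SVP in the gas phase. The blind forecast of 19.0 kcal/mol for the barrier in electronic energy above the reactant at its lowest located minimum at ωB97M-V/def2-TZVP//B3LYP-D3(BJ)/def2-SVP in the gas phase was 7.9 kcal/mol too high.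

How long are the two breaking bonds at that saddle point? At the bridgehead bearing the ester group, the optimised structures have C3-N6 at 1.52 Å at the reactant end of the path and C3-N6 at 1.81 Å at the transition state. The forecast of 2.25 Å for C3-N6 was 0.44 Å too long. At the other bridgehead they have N9-C7 at 1.51 Å at the reactant end of the path and N9-C7 at 1.80 Å at the transition state. The forecast of 2.10 Å for N9-C7 was 0.30 Å too long. Set side by side, C3-N6 at the transition state, 1.81 Å, and N9-C7, 1.80 Å, are about the same.

The electronic picture of the same point needs one convention. Bond orders are Wiberg bond orders in the IAO basis and charges are IAO charges, at B3LYP-D3(BJ)/def2-SVP. The two breaking bonds have a C3-N6 bond order of 0.57 at the transition state and an N9-C7 bond order of 0.60. Within the six-membered ring the saddle point has a C3-N1 bond order of 1.24, a C7-C8 bond order of 1.22 and a C8-N1 bond order of 1.61. The departing nitrogen pair has an N6-N9 bond order of 2.32.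

The four atoms of the breaking bonds can be followed by their charges. The ester-bearing bridgehead has 0.13 e on C3 at the reactant end of the path and 0.13 e on C3 at the transition state. The other bridgehead has -0.08 e on C7 at the reactant end of the path and -0.10 e on C7 at the transition state. On the nitrogen side, the calculation has -0.10 e on N6 at the reactant end of the path and -0.06 e on N6 at the transition state. Its partner has -0.09 e on N9 at the reactant end of the path and -0.05 e on N9 at the transition state.

The course of the path remains to be told. The path runs in one stage. Along the path C3-N6 and N9-C7 change together, with a synchronicity of 0.98 at the transition state. C3-N6 and N9-C7 are about equally far along at the transition state. C3-N6 stands at 38% of its change in bond order at the transition state, and N9-C7 stands at 36% of its change in bond order. On average the two breaking bonds stand at 37% of their change in bond order. The blind forecast that the transition state would be early holds: the transition state is early.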